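The forecaster had before it the drawn reactant `N/C=C/N(N)C=O`, the drawn product `N/N=C/C(N)C=O`, the list of bonds that change, and the method to be used; no energy, no distance and no bond order of the calculation was available to it. What can be read from the structures is this. In the labelled reaction `N/[CH:7]=[CH:6]/[N:3](N)[CH:4]=O>>N[CH:7]([CH:4]=O)/[CH:6]=[N:3]/N` the formyl carbon C4 is attached to N3, which also carries an amino group and the alkene carbon C6. The other alkene carbon, C7, carries an amino group of its own. In the product C4 stands on C7. The N3-C4 bond breaks and the C4-C7 bond forms, while C6-C7 drops to a single bond and N3-C6 rises to a double bond. The reacting atoms N3, C6, C7 and C4 close a ring of four atoms at the transition state.

From this the forecaster reasoned, mistakenly, that the amino group on C7 should make that carbon a good nucleophile toward the formyl carbon; that amino group in fact lends nucleophilic character to the far alkene carbon, C6. It reasoned that the amino group on N3 would help the nitrogen push into its bond to C6 as the formyl group leaves. Against this, the forecaster thought a ring of four with a migrating trigonal carbon would be geometrically cramped, and it expected such a shift to lack the orbital continuity of shifts through rings of six. The barrier was therefore expected to be high, though the forecaster judged that the substituents would bring it below that of a pure hydrocarbon analogue. For the geometry, the forecaster expected the breaking bond to be stretched beyond its amide length without being cleaved. The forming bond should be the longer of the two, the forecaster argued, since bond making was thought to trail bond breaking in transfers of this kind. Finally, the forecaster judged the two ends of the path to be close in energy, so the transition state should lie near the middle.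

Turning to the optimised saddle point, the geometry comes before the energy. The forming contact appears as C4-C7 measuring 2.21 Å at the transition state, against C4-C7 measuring 1.53 Å at the product end of the path. The blind forecast of 2.10 Å for C4-C7 at the transition state was 0.11 Å too short, which counts as a hit. The bond to nitrogen starts with N3-C4 measuring 1.37 Å at the reactant end of the path, and the saddle point has N3-C4 measuring 2.09 Å at the transition state. On this distance, the forecast of 1.90 Å for N3-C4 was 0.19 Å too short.

The motion across the saddle point is characterised by a single imaginary frequency of 236i cm-1. A convention is needed for the height of the saddle point: barriers are counted from the minimum at the reactant end of the path; unless something else is named they are given in electronic energy, in the gas phase, at B3LYP-D3(BJ)/def2-SVP. The calculation finds a 68.6 kcal/mol barrier in electronic energy above the minimum at the reactant end of the path at B3LYP-D3(BJ)/def2-SVP in the gas phase. As to the height, the blind forecast of 38.0 kcal/mol for the barrier in electronic energy above the minimum at the reactant end of the path at B3LYP-D3(BJ)/def2-SVP in the gas phase was 30.6 kcal/mol too low.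

There remains the question of where along the path the saddle point lies. For what follows, bond orders are Wiberg bond orders in the IAO basis and charges are IAO charges. In these terms C4-C7 has covered 21% of the way to its product bond order at the transition state, whereas N3-C4 has covered 79% of the way to its product bond order. Averaged, the two forming and breaking bonds have made 50% of their change in bond order on average. Concerning the position, the blind forecast that the transition state would be central holds: this is a central transition state.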